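At the reactant end of the path stand the two molecules on the left of `COC(=O)[C:9](C(C)=O)=[N+:4]=[N-:8].COC(=O)OC[C:1]#[CH:2]>>COC(=O)OC[C:1]1=[CH:2][C@@:9](C(C)=O)(C(=O)OC)[N:4]=[N:8]1`. As drawn, from left to right, this step is a 1,3-dipolar cycloaddition of a diazo compound to an alkyne. The diazo compound has C9 as its carbon end. C9 carries an acetyl group and a methyl ester group beside its link to N4, and N4 is joined in turn to the terminal N8. The formal charges sit on the nitrogens, plus on N4 and minus on N8. The alkyne has a triple bond between C1 and C2. C2 is the terminal carbon with its hydrogen, and C1 carries the methylene group that leads through oxygen to the methyl carbonate group. The acetyl, ester and carbonate groups stay as they are in the drawing.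

The drawing asks for two new bonds. C9-C2 forms between the diazo carbon and the terminal alkyne carbon, and N8-C1 forms between the terminal nitrogen and the inner alkyne carbon. The product `COC(=O)OC[C:1]1=[CH:2][C@@:9](C(C)=O)(C(=O)OC)[N:4]=[N:8]1` holds a five-membered ring. Its ring members are C1, C2, C9, N4 and N8. C1 and C2, triple-bonded in the alkyne, are double-bonded in the ring, and C9 has become a ring carbon with four single bonds, bearing both the acetyl and the ester group.

Two conventions apply to what comes next. For the energies, the setting, unless another is named: electronic energy, B3LYP-D3(BJ)/def2-SVP, the gas phase, with a barrier measured from the complex of the two partners. Throughout, bond orders are Wiberg bond orders in the IAO basis.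

The bonds to watch along the path are C9-C2 and N8-C1. 1% into the stretch of the path in which the bonds change, the electronic energy at B3LYP-D3(BJ)/def2-SVP in the gas phase stands at 14.9 kcal/mol above the complex of the two partners; C9-C2 is 2.57 Å long (bond order 0.06), N8-C1 is 2.54 Å long (0.05).

Where on the way does the transition state lie? The transition state lies at 38% of the stretch of the path in which the bonds change. How high does it stand? The calculation arrives at a barrier that comes to 25.2 kcal/mol above the complex of the two partners, in electronic energy at B3LYP-D3(BJ)/def2-SVP in the gas phase. Beside that figure stands a barrier that comes to 27.9 kcal/mol above the complex of the two partners, in electronic energy at ωB97M-V/def2-TZVP//B3LYP-D3(BJ)/def2-SVP in the gas phase. How far have the two forming bonds come at that saddle point, judged by their bond orders? At the transition state the two forming bonds stand, on average, at 31% of their change in bond order; under 40% counts as early and over 60% as late, so it is early; the per cent of the stretch measures something else, the place on the way. Along the path the bonds change in one stage.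

C9-C2 and N8-C1 are again the bonds to look at, now on the product side of the saddle point. 97% into the stretch of the path in which the bonds change, the electronic energy at B3LYP-D3(BJ)/def2-SVP in the gas phase stands at 16.0 kcal/mol below the complex of the two partners; C9-C2 is 1.57 Å long (bond order 0.95), N8-C1 is 1.53 Å long (1.00). At 97% of that stretch the path is not yet at its end: the energy there lies 11.4 kcal/mol above the minimum at the product end of the path. The calculation finds a -27.4 kcal/mol reaction energy between the minima at the two ends of the path, in electronic energy at B3LYP-D3(BJ)/def2-SVP in the gas phase.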